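Look at what sits on the reacting atoms in `COc1ccc([N:7]=[N+:3]=[N-:1])cc1.C/[CH:8]=[CH:9]\[N+](=O)[O-]>>COc1ccc([N:7]2[N:3]=[N:1][C@H:9]([N+](=O)[O-])[C@@H:8]2C)cc1`. N7, the azide nitrogen at the aryl end, carries a benzene ring, and that ring has a methoxy group on the carbon opposite. N3 stands in the middle of the azide, and N1 is its end atom, with no substituent on it. On the alkene, C8 carries a methyl group and C9 carries a nitro group. Each of these two carbons also keeps one hydrogen. Two bonds form, N7-C8 and N1-C9, and C8-C9 drops to a single bond, as does N3-N7. The product has a five-membered ring, and the benzene ring, the methyl group and the nitro group all stay on it as substituents.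

As drawn, from left to right, this step is a 1,3-dipolar cycloaddition of an azide to an alkene.

A chemist planning this reaction wants to quote one barrier, yet the drawing says nothing about its height. How high is the climb to the saddle point? From which starting point is that height counted? What happens to the figure when the same structures go to other methods? And where does the step end?

To put a figure on the climb, one convention comes in: unless something else is named, an energy here is an electronic energy at ωB97M-V/def2-TZVP on geometries from B3LYP-D3(BJ)/def2-SVP in the gas phase and a barrier is counted from the separated molecules. The calculation gives this step a 16.0 kcal/mol barrier in electronic energy above the separated molecules at ωB97M-V/def2-TZVP//B3LYP-D3(BJ)/def2-SVP in the gas phase.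

The separated molecules are one zero. The two partners can also sit together as a complex at the start of the path, and that minimum is a zero of its own. From there, the same saddle point has a 23.7 kcal/mol barrier in electronic energy above the complex of the two partners at ωB97M-V/def2-TZVP//B3LYP-D3(BJ)/def2-SVP in the gas phase.

Both figures belong to one and the same saddle point. Turning to the gap between the two zeros, counted from the complex of the two partners the barrier in electronic energy at B3LYP-D3(BJ)/def2-SVP in the gas phase is 11.0 kcal/mol higher than counted from the separated molecules. One caution: in a basis of this size each partner borrows the other's basis functions once the two are close, which lowers the complex and the transition state by a few kcal/mol against the separated molecules (basis-set superposition).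

Now leave the structures alone and change only the method that prices them. Keeping the structures of the saddle point and of the minima on both sides as B3LYP-D3(BJ)/def2-SVP gave them, the barrier in electronic energy above the separated molecules in the gas phase is 11.1 kcal/mol at B3LYP-D3(BJ)/def2-SVP, 18.5 kcal/mol at B3LYP/6-31G(d), 15.2 kcal/mol at ωB97X-D/6-311+G(d,p), 14.8 kcal/mol at ωB97X-D/def2-SVP and 16.0 kcal/mol at ωB97M-V/def2-TZVP.

Three of these methods can also be held against the one that built the geometries. With B3LYP-D3(BJ)/def2-SVP as the reference, B3LYP/6-31G(d)//B3LYP-D3(BJ)/def2-SVP gives a barrier, counted from the separated molecules, that is 7.4 kcal/mol higher, in electronic energy in the gas phase. For a second method, with B3LYP-D3(BJ)/def2-SVP as the reference, ωB97X-D/6-311+G(d,p)//B3LYP-D3(BJ)/def2-SVP gives a barrier, counted from the separated molecules, that is 4.1 kcal/mol higher, in electronic energy in the gas phase. And for the third, with B3LYP-D3(BJ)/def2-SVP as the reference, ωB97X-D/def2-SVP//B3LYP-D3(BJ)/def2-SVP gives a barrier, counted from the separated molecules, that is 3.7 kcal/mol higher, in electronic energy in the gas phase.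

That leaves the end of the path. The step has a reaction energy that comes to -21.2 kcal/mol in electronic energy between the minima at the two ends of the path at ωB97M-V/def2-TZVP//B3LYP-D3(BJ)/def2-SVP in the gas phase. It also has a reaction energy that comes to -14.0 kcal/mol in electronic energy between the minima at the two ends of the path at B3LYP-D3(BJ)/def2-SVP in the gas phase.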